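`CC(C)(C)[C@:7]1(C)[CH:8]=[CH:3][O:1]1`

The bonds that have to change are O1-C7, O1-C3, C8-C7 and C3-C8, labelled as drawn in `CC(C)(C)[C@:7]1(C)[CH:8]=[CH:3][O:1]1>>CC(C)(C)/[C:7](C)=[CH:8]/[CH:3]=[O:1]`. The step drawn here, read from left to right, is a four-electron ring opening of a 2H-oxete.

Start with the reactant, `CC(C)(C)[C@:7]1(C)[CH:8]=[CH:3][O:1]1`. Going round its ring gives O1, C3, C8, C7 and back to O1: a four-membered ring. O1 is the ring oxygen and holds two single bonds, one to C3 and one to C7. C3 and C8 are the two ring carbons joined by the double bond, and each bears one hydrogen. C7 is the saturated ring carbon. Besides O1 and C8 it bears a methyl group and a tert-butyl group, and it is a stereocentre, drawn with one definite configuration. Both substituents sit on C7; C3 and C8 carry hydrogen and nothing else.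

Now the changes, bond by bond. O1-C7 breaks, and that is the one bond lost outright. No bond forms between atoms that were unbonded in the reactant. O1-C3 rises to a double bond. C8-C7 rises to a double bond. C3-C8 drops to a single bond.

What is new in `C/[C:7](=[CH:8]\[CH:3]=[O:1])C(C)(C)C`: an open chain with an aldehyde at its end, where C3 bears O1, C8 and its hydrogen, and a carbon-carbon double bond at C7, which still holds the methyl and tert-butyl groups. The stereocentre is gone. In its place stands the drawn geometry of the double bond, with the tert-butyl group across from C3 and the methyl group on the same side as C3.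

Gas phase, electronic energies, barriers from the reactant at its lowest located minimum; the geometries come from B3LYP-D3(BJ)/def2-SVP. This step's barrier reads 23.9 kcal/mol at B3LYP-D3(BJ)/def2-SVP and 21.4 kcal/mol at B3LYP-D3(BJ)/def2-TZVP, a move by -2.5 kcal/mol. Of its class 206 steps are computed alike: for them that move has a median of -1.8 kcal/mol, and eight of ten lie between -2.4 kcal/mol and -1.3 kcal/mol: this step lies under the lower end of that span. For a next step of this class computed alike: add the class's median to the barrier at B3LYP-D3(BJ)/def2-SVP and allow for 0.6 kcal/mol: so near the sum came to the barrier at B3LYP-D3(BJ)/def2-TZVP in eight of ten or more of these steps. This step's own sum, 22.1 kcal/mol, misses its barrier at B3LYP-D3(BJ)/def2-TZVP by 0.7 kcal/mol: more than the allowance.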